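`CC[CH:1]=[C:3]=O.FC(F)(F)C=[C:4]=[O:5]`

An ethyl group sits on C1, the outer carbon of one ketene, next to C3, its central carbon. A trifluoromethyl group sits on the outer carbon of the other ketene, next to C4, the central carbon that carries O5. The reaction as drawn is `CC[CH:1]=[C:3]=O.FC(F)(F)C=[C:4]=[O:5]>>CC[C@H:1]1[C:3](=O)[O:5]/[C:4]1=C/C(F)(F)F`. C1-C4 forms and C3-O5 forms. In the same step, C1-C3 drops to a single bond and C4-O5 drops to a single bond. The product carries a four-membered ring. The step drawn here, read from left to right, is a [2+2] cycloaddition of two ketenes to a 4-alkylidene beta-lactone (the diketene type).

How high should the barrier be? The forecaster reasoned that the ethyl group would build electron density on C1 and make its ketene the nucleophile. It reasoned that the trifluoromethyl group would drain density from its ketene and make C4 a very good electrophile. The forecaster concluded that these complementary roles should stabilise a zwitterionic transition structure and bring the barrier clearly below that of a symmetric ketene pairing.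

And how far should the step fall? The forecaster argued that two cumulated double bonds would be traded for two sigma bonds, an ester carbonyl and an ordinary carbon-carbon double bond. That trade should be strongly favourable. It reasoned that the four-membered ring and the exocyclic double bond would consume part of the gain. It expected the trifluoromethyl group to add a little stabilisation.

What does the calculation find for the barrier? Unless something else is named, an energy here is an electronic energy at ωB97M-V/def2-TZVP on geometries from B3LYP-D3(BJ)/def2-SVP in the gas phase, and a barrier is counted from the separated molecules. The two ketenes face a barrier in electronic energy above the separated molecules at ωB97M-V/def2-TZVP//B3LYP-D3(BJ)/def2-SVP in the gas phase that comes to 10.1 kcal/mol. The blind forecast of 17.0 kcal/mol for the barrier in electronic energy above the separated molecules at ωB97M-V/def2-TZVP//B3LYP-D3(BJ)/def2-SVP in the gas phase came out 6.9 kcal/mol too high.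

What do the motions of the nuclei add? Zero-point energy is the vibrational energy that a molecule keeps in its lowest quantum state. With it the step shows a barrier in electronic energy with zero-point energy above the separated molecules at ωB97M-V/def2-TZVP//B3LYP-D3(BJ)/def2-SVP in the gas phase that comes to 11.7 kcal/mol. Enthalpy comes next, with a barrier in enthalpy above the separated molecules at ωB97M-V/def2-TZVP//B3LYP-D3(BJ)/def2-SVP in the gas phase that comes to 11.0 kcal/mol. Free energy comes after that, at a barrier in free energy (harmonic, 1 atm) above the separated molecules at ωB97M-V/def2-TZVP//B3LYP-D3(BJ)/def2-SVP in the gas phase that comes to 25.1 kcal/mol. The treatment of the low modes brings a barrier in free energy (low modes after Grimme, 1 atm) above the separated molecules at ωB97M-V/def2-TZVP//B3LYP-D3(BJ)/def2-SVP in the gas phase that comes to 25.5 kcal/mol. The other standard state brings a barrier in free energy (harmonic, 1 M) above the separated molecules at ωB97M-V/def2-TZVP//B3LYP-D3(BJ)/def2-SVP in the gas phase that comes to 23.2 kcal/mol. With both of these in place the step shows a barrier in free energy (low modes after Grimme, 1 M) above the separated molecules at ωB97M-V/def2-TZVP//B3LYP-D3(BJ)/def2-SVP in the gas phase that comes to 23.6 kcal/mol.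

From where is the barrier counted? A second zero gives the step a barrier in electronic energy above the complex of the two partners at ωB97M-V/def2-TZVP//B3LYP-D3(BJ)/def2-SVP in the gas phase that comes to 14.1 kcal/mol. The same zero carries a barrier in free energy (low modes after Grimme, 1 M) above the complex of the two partners at ωB97M-V/def2-TZVP//B3LYP-D3(BJ)/def2-SVP in the gas phase that comes to 17.3 kcal/mol. Counted from the complex of the two partners the barrier in electronic energy at B3LYP-D3(BJ)/def2-SVP in the gas phase is 5.6 kcal/mol higher than counted from the separated molecules. Keep basis-set superposition in mind: with a double-zeta basis, partners that sit close use each other's basis functions, so the complex and the saddle point both come out a few kcal/mol too low relative to the separated molecules.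

Where does the step lead? The step has a -32.7 kcal/mol reaction energy in electronic energy between the separate, relaxed molecules of the two sides at ωB97M-V/def2-TZVP//B3LYP-D3(BJ)/def2-SVP in the gas phase. On the reaction energy, the blind forecast of -27.0 kcal/mol for the reaction energy in electronic energy between the separate, relaxed molecules of the two sides at ωB97M-V/def2-TZVP//B3LYP-D3(BJ)/def2-SVP in the gas phase came out 5.7 kcal/mol too high. The path has a -28.3 kcal/mol reaction energy in electronic energy between the minima at the two ends of the path at ωB97M-V/def2-TZVP//B3LYP-D3(BJ)/def2-SVP in the gas phase. The same path has a -26.9 kcal/mol reaction energy in electronic energy between the minima at the two ends of the path at B3LYP-D3(BJ)/def2-SVP in the gas phase.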